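What is the position of this step's saddle point along its path, and how does it stand among the steps of its class?

At the reactant end of the path, before any bond has started to change, there are two separate molecules, each with its own bonds intact, and the whole step reads `c1ccc([N+:4](=[CH2:9])[O-:6])cc1.CO[C:2]#[CH:5]>>CO[C:2]1=[CH:5][O:6][N:4](c2ccccc2)[CH2:9]1`. The step drawn here, read from left to right, is a 1,3-dipolar cycloaddition of a nitrone to an alkyne.

The nitrone is `c1ccc([N+:4](=[CH2:9])[O-:6])cc1`. Its reacting unit is the chain of C9, N4 and O6. C9 is a methylene end, carrying two hydrogens and nothing else, and a double bond joins it to N4. N4 bears the formal positive charge and the phenyl group. O6 is a terminal oxygen with the formal negative charge, held to N4 by a single bond.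

The alkyne is `CO[C:2]#[CH:5]`. A triple bond joins C2 and C5. C2 carries the methoxy group, attached through its oxygen, and C5 carries one hydrogen. The two ends of the alkyne therefore differ as drawn: one has an oxygen substituent, the other a hydrogen.

Two bonds form in this step, and each joins an end of the nitrone chain to an end of the alkyne. C9-C2 forms between the methylene end and the carbon with the methoxy group. O6-C5 forms between the terminal oxygen and the carbon with the hydrogen. No bond breaks as drawn. C9-N4 drops to a single bond, and C2-C5 drops to a double bond. N4-O6 is drawn as a single bond on both sides of the arrow. At the saddle point the reacting atoms form a ring of five atoms.

The product is `CO[C:2]1=[CH:5][O:6][N:4](c2ccccc2)[CH2:9]1`. Its ring runs through C2, C5, O6, N4 and C9. The methoxy group stays on C2, which is double-bonded to C5. C5 keeps its hydrogen and is bonded to O6. N4 keeps the phenyl group and carries no formal charge, and neither does O6. C9 is a methylene group between N4 and C2.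

A bond's progress is the share made of its change in Wiberg bond order from end to end of the path; the energies, electronic, in the gas phase, at B3LYP-D3(BJ)/def2-SVP, count from the complex of the two partners. The barrier comes to 12.4 kcal/mol, the reaction energy to -51.7 kcal/mol. The saddle point in numbers: C9-C2 2.16 Å (bond order 0.32) and O6-C5 2.31 Å (bond order 0.24). There the two forming bonds have come 27% of their way on the mean; in its class, 223 steps computed alike, the median is 31% and eight of ten lie between 28% and 33%: this step lies at the lower edge of that span, within a point of its end. Cut in two at their median reaction energy, -43.3 kcal/mol, these steps part so: the more downhill half has its saddle points at a median of 29%, the other half at 32%: in this class the bonds have come less far at the saddle points of the more downhill steps; this step is of the more downhill half. Three classes computed alike, in the order of their median reaction energies, each with that median and with the median of how far the bonds have come at its saddle points: this step's own class, 223 steps: -43.3 kcal/mol, 31%; 162 steps of the kind a [3,3]-sigmatropic rearrangement of an allylic cyanate or thiocyanate to an isocyanate or isothiocyanate: -29.8 kcal/mol, 38%; 34 steps of the kind a Nazarov cyclisation: -2.8 kcal/mol, 45%. In this step's class the bonds have come within 3 points of the class's median in eight of ten or more of the steps: so much to allow for on a next step of the class; less far the more downhill that next step is.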